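Let us begin with the molecule on the board, `C[S@@](=O)C(C)(C)CCC(F)(F)F`, and read what it carries before anything moves. The sulfur bears a methyl group and an oxygen, and it is drawn as a stereocentre. Its third neighbour is a carbon with no hydrogen of its own. That carbon carries two methyl groups and a chain. Here is the same molecule with labels for the atoms of the methylene side: `C[S@@:1](=[O:8])[C:4](C)(C)[CH2:2]CC(F)(F)F`. You see S1, O8 and C4, and next to C4 the methylene carbon C2. C2 is joined to a second methylene carbon, and that carbon carries the trifluoromethyl group.

Which hydrogens can end up on the oxygen? There are two kinds on the carbons next to C4: those of a methyl group and those of the methylene carbon. That is your fork.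

Take the methyl hydrogen path, drawn here: `C[S@@:1](=[O:8])[C:4](C)(CCC(F)(F)F)[CH3:7]>>C[S:1][OH:8].C[C:4](CCC(F)(F)F)=[CH2:7]`. H7-O8 forms, H7-C7 breaks and C4-S1 breaks. C7-C4 rises to a double bond, and S1-O8 drops to a single bond. The products are `CSO` and the terminal alkene `C=C(C)CCC(F)(F)F`.

Now the methylene hydrogen path: `C[S@@:1](=[O:8])[C:4](C)(C)[CH2:2]CC(F)(F)F>>C[S:1][OH:8].C[C:4](C)=[CH:2]CC(F)(F)F`. Here H2-O8 forms, H2-C2 breaks and C4-S1 breaks. C2-C4 rises to a double bond, and S1-O8 drops to a single bond. The sulfur fragment is again `CSO`, and the alkene is now the trisubstituted `CC(C)=CCC(F)(F)F`. Each path makes one bond and breaks two, and the paths differ in the carbon that gives up its hydrogen.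

What would you expect from the structures alone? One would expect the methylene hydrogen path to gain from its alkene, since a trisubstituted double bond should lend some of its stabilisation to the saddle point. The forecaster also reasoned that the trifluoromethyl group would draw electron density away and make the hydrogen on C2 easier to transfer. The forecaster argued that a methyl hydrogen would have no such help. Eclipsing of the chain on C2 with the groups on C4 should work against that path. The forecaster expected that the methylene hydrogen path would have the lower barrier.

Energies are given in electronic energy at ωB97M-V/def2-TZVP//B3LYP-D3(BJ)/def2-SVP in the gas phase and a barrier is counted from the reactant at its lowest located minimum, unless something else is named. The blind forecast that the methylene hydrogen path would have the lower barrier does not hold: the barrier in electronic energy above the reactant at its lowest located minimum at ωB97M-V/def2-TZVP//B3LYP-D3(BJ)/def2-SVP in the gas phase on the methyl hydrogen path, 34.5 kcal/mol, and that on the methylene hydrogen path, 33.9 kcal/mol, are about the same.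

Now walk along each path to its transition state, and keep one convention in mind: the bond orders are of Wiberg's kind, in the IAO basis, at B3LYP-D3(BJ)/def2-SVP. Start with the hydrogen that leaves the methyl carbon. H7-O8 has covered 47% of the way to its product bond order at the transition state of the methyl hydrogen path, and H7-C7 has covered 49% of the way to its product bond order. How do those two bonds stand against each other? H7-C7 and H7-O8 are about equally far along at the transition state of the methyl hydrogen path.

Turn to the hydrogen that leaves C2. H2-O8 has covered 47% of the way to its product bond order at the transition state of the methylene hydrogen path, and H2-C2 has covered 49% of the way to its product bond order. The same question applies here, and at the transition state of the methylene hydrogen path, H2-C2 and H2-O8 are about equally far along.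

Where do the two saddle points stand between reactant and products? The transition state is central in both paths. And what about C4-S1, and the way the bonds move as a group? The two paths are about the same in the mean share of their change in bond order that the three forming and breaking bonds have made, the share of its change in bond order that C4-S1 has made and the synchronicity, all at the transition state.

What can you say about the two barriers as a pair? The barrier in electronic energy above the reactant at its lowest located minimum at ωB97M-V/def2-TZVP//B3LYP-D3(BJ)/def2-SVP in the gas phase of the methylene hydrogen path and that of the methyl hydrogen path lie 0.6 kcal/mol apart, which counts as about the same. The methylene hydrogen path and the methyl hydrogen path lie too close to name a winner.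

A second pair of barriers stands beside these, from the level of the geometries: the barrier in electronic energy above the reactant at its lowest located minimum at B3LYP-D3(BJ)/def2-SVP in the gas phase on the methyl hydrogen path, 22.6 kcal/mol, and that on the methylene hydrogen path, 21.8 kcal/mol, are about the same. And what about the separated products on each side? The reaction energy in electronic energy between the separate, relaxed molecules of the two sides at ωB97M-V/def2-TZVP//B3LYP-D3(BJ)/def2-SVP in the gas phase on the methyl hydrogen path, 18.0 kcal/mol, is higher than that on the methylene hydrogen path, 16.9 kcal/mol.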